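The bonds to be made and broken stand in `[H]/N=[CH:5]/[CH:8]=[C:2]=N>>[H]/N=[CH:2]\[CH:8]=[C:5]=N`: C2-H5 forms and C5-H5 breaks. A carbon-hydrogen bond forms, a carbon-hydrogen bond breaks, a carbon-carbon single bond becomes a double bond and a carbon-carbon double bond becomes a single bond: this pattern the step shares with the other members of its class, steps that start from one molecule, all from a public data set, all recomputed at one level. Membership goes by the changing bonds and by which of them share an atom, not by what else the molecule bears; the largest member has 8 non-hydrogen atoms.

The reactant `[H]/N=[CH:5]/[CH:8]=[C:2]=N` is an open chain of three carbons with a nitrogen at each end, and each nitrogen bears one hydrogen. C5 is an imine carbon: it carries a double bond to its nitrogen, the hydrogen H5 and a single bond to C8. C8 bears one hydrogen and stands between C5 and C2, joined to C2 by a double bond. C2 is the middle atom of a cumulated pair of double bonds, one to C8 and one to its nitrogen, and it carries no hydrogen. In the step, H5 shifts from C5 to C2, the two ends of the three-carbon chain, across C8. C5-C8 rises to a double bond and C8-C2 drops to a single bond. At the saddle point the atoms C2, H5, C5 and C8 form a ring of four atoms. In the product `[H]/N=[CH:2]\[CH:8]=[C:5]=N`, C2 is the new imine carbon, bearing the former H5, while C5 bears no hydrogen and is the middle atom of the new cumulated pair. The drawing places the hydrogen on the imine nitrogen trans to C8 in the reactant and cis to C8 in the product.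

The two barriers are taken from the minimum at the reactant end of the path; one level serves throughout, B3LYP-D3(BJ)/def2-SVP, for geometries and harmonic frequencies too; free energies are for an ideal gas at 1 atm, 298.15 K; in this class one molecule passes through the saddle point. The Gibbs free energy of activation is the electronic barrier plus the changes in zero-point energy and thermal enthalpy, plus the entropy term, which is minus the temperature times the change in entropy. A correction of -3.9 kcal/mol leads from this step's barrier of 58.3 kcal/mol in electronic energy to 54.4 kcal/mol in free energy. In the 194 steps counted for this class the median correction is -3.8 kcal/mol, four in five from -4.5 kcal/mol to -2.9 kcal/mol; this step's correction lies inside that range. The rule to carry over: electronic barrier less 3.8 kcal/mol gives the barrier in free energy, within 0.9 kcal/mol for at least four in five counted steps. Applied here the rule yields 54.5 kcal/mol, the calculation 54.4 kcal/mol; that leaves 0.1 kcal/mol, which is inside the margin.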